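The reactant `C/[CH:7]=[CH:6]\[N:2]=[NH+:8]/[C-:1](C)C` is an open chain. At one end stands C1, which is drawn with a negative formal charge and bears two methyl groups. C1 is bonded to N8, which carries a hydrogen and a positive formal charge and is drawn with a double bond to N2. N2 is attached to C6, and C6 is drawn with a double bond to C7, the other end of the chain, which bears one methyl group and one hydrogen. The product `C[CH:7]1[CH:6]=[N:2][NH:8][C:1]1(C)C` holds the same five labelled atoms in a ring of five members, free of formal charges.

Comparison of the two drawings gives the list of changes. C1-C7 forms, and this new bond joins the two ends of the chain. C7-C6 and N2-N8 drop to single bonds, and C6-N2 rises to a double bond. N8 keeps its hydrogen throughout, and the three methyl groups stay where they were.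

Three questions are open. How high is the barrier? Where on the path does the transition state lie? Do the bonds change in a single sweep or in separate stages?

Two conventions are needed to follow the path: the charges are IAO charges and the bond orders are of Wiberg's kind, in the IAO basis, and energies are given in electronic energy at B3LYP-D3(BJ)/def2-SVP in the gas phase, unless something else is named, and a barrier is counted from the minimum at the reactant end of the path.

On the course of the changes, along the path the bonds change in one stage. The quantity to watch in the molecule is then the separation between C1 and C7 and the bond order that goes with it. As for the saddle point, the transition state lies at 30% of the stretch of the path in which the bonds change, and judged by how far the bond changes have come, the transition state is early. The climb to it comes out as a barrier of 30.0 kcal/mol in electronic energy above the minimum at the reactant end of the path at B3LYP-D3(BJ)/def2-SVP in the gas phase. A single-point energy on the same geometries yields a barrier of 32.1 kcal/mol in electronic energy above the minimum at the reactant end of the path at ωB97M-V/def2-TZVP//B3LYP-D3(BJ)/def2-SVP in the gas phase.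

Beyond the saddle point the thing to look at is the contact between the two chain ends in the middle of the stretch: 49% into the stretch of the path in which the bonds change, the electronic energy at B3LYP-D3(BJ)/def2-SVP in the gas phase stands at 26.5 kcal/mol above the minimum at the reactant end of the path; C1-C7 is 2.55 Å long (bond order 0.51). The progress of this bond is also located directly, and C1-C7 is half changed at 50% of the stretch of the path in which the bonds change.

What remains is the end of the stretch, where the ring of the product is to be compared with the distance between the carbon that carries two methyl groups and the carbon that carries one. How long is the new bond there, and where does the energy stand? In the calculation, 98% into the stretch of the path in which the bonds change, the electronic energy at B3LYP-D3(BJ)/def2-SVP in the gas phase stands at 14.7 kcal/mol below the minimum at the reactant end of the path; C1-C7 is 1.78 Å long (bond order 0.91).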